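Which bonds have to be made and broken in `CC/[C:3]([CH2:6]C)=[O+:7]/[O-:5]>>CC/[C:3](=[CH:6]/C)[O:7][OH:5]`? H6-O5 forms and H6-C6 breaks.

The step drawn here, read from left to right, is a 1,4-shift of a hydrogen from the syn alkyl group of a carbonyl oxide to its end oxygen.

What is the reactant? `CC[C:3]([CH2:6]C)=[O+:7][O-:5]` is a carbonyl oxide: C3 is double-bonded to O7, O7 bears a formal positive charge and is single-bonded to O5, and O5 bears a formal negative charge. C3 carries two ethyl groups. One of them takes part: its methylene carbon, C6, is bonded to C3 and bears H6, a second hydrogen and a methyl group.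

What is the product? `C/[CH:6]=[C:3](/CC)[O:7][OH:5]` is a hydroperoxide on an alkene carbon. C6-C3 rises to a double bond and C3-O7 drops to a single bond. O5 now bears the former H6, C6 bears one hydrogen beside its methyl group, and neither oxygen carries a formal charge.

Gas phase, electronic energies, barriers from the reactant at its lowest located minimum; the geometries come from B3LYP-D3(BJ)/def2-SVP. This step's barrier is 18.8 kcal/mol at B3LYP-D3(BJ)/def2-SVP and 20.3 kcal/mol at B3LYP-D3(BJ)/def2-TZVP: it moves by +1.5 kcal/mol. That move has a median of +1.3 kcal/mol in its class (52 steps computed alike) and runs from +0.6 kcal/mol to +1.8 kcal/mol in eight of ten: this step lies inside that span. The barrier at B3LYP-D3(BJ)/def2-TZVP of a next step computed alike is estimated by its barrier at B3LYP-D3(BJ)/def2-SVP with the class's median added, give or take 0.7 kcal/mol: eight of ten or more of the counted steps lay inside. 1.5 kcal/mol is this step's miss with nothing added, 0.2 kcal/mol its miss with the median added (18.8 kcal/mol gives 20.1 kcal/mol, against 20.3 kcal/mol at B3LYP-D3(BJ)/def2-TZVP); the second is within the allowance. This step is one of the 52 steps counted.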